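`[CH2:2]=[S+:3][O-:8].C[C:1](C)=[CH:6]c1cccnc1`

Before anything is claimed about barriers, what can be read off the drawings? Every member starts from the same partner, `[CH2:2]=[S+:3][O-:8]`: a methylene carbon C2 double-bonded to a positively charged sulfur S3, which carries a negatively charged oxygen O8. The other partner is an alkene. One alkene carbon, C1, bears two methyl groups. The other, C6, bears one hydrogen and the group that varies. So the varied group stands directly on a reacting atom, and the two methyl groups stand on the other alkene carbon in every member.

Which bonds have to change? The labelled reaction of the 3-pyridyl member is `[CH2:2]=[S+:3][O-:8].C[C:1](C)=[CH:6]c1cccnc1>>C[C:1]1(C)[CH2:2][S:3][O:8][C@@H:6]1c1cccnc1`, and the other members carry the same labels on the reacting atoms. C2-C1 forms and O8-C6 forms, so a five-membered ring closes through C1, C2, S3, O8 and C6. In the same step C1-C6 drops to a single bond, and C2-S3 drops to a single bond.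

What differs, then, is one substituent on C6. Three of the four groups are rings joined through a ring carbon: the 3-pyridyl member `C[C:1](C)=[CH:6]c1cccnc1`, the oxazol-2-yl member `C[C:1](C)=[CH:6]c1ncco1` and the 4-pyridyl member `C[C:1](C)=[CH:6]c1ccncc1`. The trifluoromethyl member `C[C:1](C)=[CH:6]C(F)(F)F` has on C6 a carbon bearing three fluorine atoms. The two pyridyl rings are six-membered. In the 4-pyridyl ring the nitrogen sits opposite the carbon joined to C6; in the 3-pyridyl ring one carbon separates that carbon from the nitrogen. The oxazol-2-yl ring is five-membered, and its carbon joined to C6 sits between the ring nitrogen and the ring oxygen.

None of that gives a number. What might one expect from the structures alone? The forecaster reasoned that positive character would build on C6 at the transition state. It reasoned that the group on C6 would matter by spreading that character and by lowering the empty orbital of the alkene. The forecaster expected that the rings would do both and that the trifluoromethyl group would do neither, a partly mistaken premise, since the electron-withdrawing trifluoromethyl group does lower the empty orbital of the alkene. It concluded that the trifluoromethyl member would have the highest barrier of the four. The forecaster judged that the small, flat oxazol-2-yl ring would be a good conjugating acceptor and would give the lowest barrier. The forecaster argued that the 4-pyridyl nitrogen would lower the empty orbital more strongly than the 3-pyridyl nitrogen, and that this pull should outweigh any loss of cation stabilisation. The forecaster expected that the 4-pyridyl member would come below the 3-pyridyl member.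

A ranking of that kind needs numbers. Two things have to be settled before any is read: what energy is meant, and where it is counted from. Here, energies are given in electronic energy at ωB97M-V/def2-TZVP//B3LYP-D3(BJ)/def2-SVP in the gas phase, unless something else is named, and a barrier is counted from the separated molecules.

Now the heights of the four climbs. The blind forecast that the barriers would rise in the order the oxazol-2-yl member, the 4-pyridyl member, the 3-pyridyl member and the trifluoromethyl member holds as far as the calculation tells them apart: in rising order of the barrier in electronic energy above the separated molecules at ωB97M-V/def2-TZVP//B3LYP-D3(BJ)/def2-SVP in the gas phase: the oxazol-2-yl member, 20.6 kcal/mol; the 3-pyridyl member, 23.0 kcal/mol, and the 4-pyridyl member, 23.2 kcal/mol, and the trifluoromethyl member, 23.9 kcal/mol, about the same. The four values cover a range of 3.3 kcal/mol between the lowest and the highest value of the barrier in electronic energy above the separated molecules at ωB97M-V/def2-TZVP//B3LYP-D3(BJ)/def2-SVP in the gas phase in the series.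

A ranking of barriers is still a bare list. What else changes from member to member beside it? One quantity at a time is the safe way to ask. Does the reaction energy go along with the barrier here? In rising order of the reaction energy in electronic energy between the separate, relaxed molecules of the two sides at ωB97M-V/def2-TZVP//B3LYP-D3(BJ)/def2-SVP in the gas phase: the 3-pyridyl member, -36.0 kcal/mol, and the 4-pyridyl member, -35.6 kcal/mol, about the same; the trifluoromethyl member, -33.4 kcal/mol; the oxazol-2-yl member, -31.0 kcal/mol.

That compares the starting molecules with the finished ring. The transition state between them needs a measure of its own, and here by bond order is meant the Wiberg bond order in the IAO basis, at B3LYP-D3(BJ)/def2-SVP. Where does the transition state stand between the two sides? The transition state is early in all four members. The bonds can now be taken one at a time.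

Take the new carbon-carbon bond. C2-C1 has made 44% of its change in bond order at the transition state of the 3-pyridyl member, and C2-C1 has made 49% of its change in bond order at the transition state of the oxazol-2-yl member. Next, C2-C1 has made 41% of its change in bond order at the transition state of the trifluoromethyl member, and C2-C1 has made 43% of its change in bond order at the transition state of the 4-pyridyl member. What of the bond that closes the ring at the oxygen? In rising order of the share of its change in bond order that O8-C6 has made at the transition state: the oxazol-2-yl member, 23%, and the 3-pyridyl member, 24%, and the 4-pyridyl member, 25%, about the same; the trifluoromethyl member, 32%.

Does the average of the two forming bonds separate the members? The two forming bonds have made 34% of their change in bond order on average at the transition state of the 3-pyridyl member, and the two forming bonds have made 36% of their change in bond order on average at the transition state of the oxazol-2-yl member. Beside these, the two forming bonds have made 36% of their change in bond order on average at the transition state of the trifluoromethyl member, and the two forming bonds have made 34% of their change in bond order on average at the transition state of the 4-pyridyl member.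

Which of the two forming bonds stands further on in the three members that carry a ring? At the transition state of the 3-pyridyl member, O8-C6 is less advanced than C2-C1, and at the transition state of the oxazol-2-yl member, O8-C6 is less advanced than C2-C1. Likewise, C2-C1 is further along than O8-C6 at the transition state of the 4-pyridyl member.

One remaining quantity asks how evenly the two forming bonds change across the series. In rising order of the synchronicity at the transition state: the oxazol-2-yl member, 0.64; the 3-pyridyl member, 0.70, and the 4-pyridyl member, 0.73, about the same; the trifluoromethyl member, 0.87.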